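What becomes of the atoms in `Fc1ccccc1[C@H:4]([CH:5]=[CH2:9])[O:7][C:6]#[N:3]>>Fc1ccccc1/[CH:4]=[CH:5]/[CH2:9][N:3]=[C:6]=[O:7]`?

The bond to make is N3-C9, and the bond to break is O7-C4. The step drawn here, read from left to right, is a [3,3]-sigmatropic rearrangement of an allylic cyanate or thiocyanate to an isocyanate or isothiocyanate.

Start with the reactant, `[CH2:9]=[CH:5][C@H:4]([O:7][C:6]#[N:3])c1ccccc1F`. Its allylic carbon C4 is a stereocentre and carries four different things: one hydrogen, a benzene ring, the oxygen O7 and a vinyl group. In that vinyl group C5 is joined to C4, and the double bond runs from C5 to the methylene end C9. The benzene ring holds a single fluorine, on the ring carbon next to the one joined to C4. Neither the fluorine nor any bond of the benzene ring is on the list of changes in this step. O7 links C4 to the cyano group, in which C6 is triply bonded to N3.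

Besides the two bonds named at the outset, four bonds change their order. C6-O7 rises to a double bond, and N3-C6 goes from a triple bond to a double bond. C4-C5 rises to a double bond, and C5-C9 drops to a single bond. At the saddle point the reacting atoms N3, C6, O7, C4, C5 and C9 form a ring of six atoms.

What is new in the product, `[O:7]=[C:6]=[N:3][CH2:9]/[CH:5]=[CH:4]/c1ccccc1F`, is the isocyanate group on the methylene carbon C9 and the alkene between C4 and C5, drawn trans. C4 now bears the benzene ring and one hydrogen, and it is no longer a stereocentre.

B3LYP-D3(BJ)/def2-SVP, gas phase, for energies, geometries and harmonic frequencies alike; in this class one molecule passes through the saddle point, and both barriers count from the reactant at its lowest located minimum. Added here is the change in zero-point energy, the energy that a molecule's vibrations keep even at absolute zero. A correction of -1.0 kcal/mol leads from 9.8 kcal/mol in electronic energy to 8.8 kcal/mol with zero-point energy. 168 reactions of the class are counted: their median correction is -0.9 kcal/mol, and four of five run from -1.4 kcal/mol to -0.6 kcal/mol. Among these reactions a correction of -0.9 kcal/mol brought the electronic barrier to the one with zero-point energy, within a margin of 0.5 kcal/mol, in at least four cases in five. What the median correction gives here, 8.9 kcal/mol, misses the computed 8.8 kcal/mol by 0.1 kcal/mol: inside the margin.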